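Let us begin with what the forecaster could see, and what not. On the board stood the two drawn reactants, the drawn product, the bonds that change and the level and medium of the calculation to come. Hidden from view stood every energy, every length and every bond order. We take the same drawing: `[H]/[N:2]=[O+:9]/[CH-:6]C.[H][H]>>C[CH2:6][O:9][NH2:2]`. To fix the names, partner A is `[H]/[N:2]=[O+:9]/[CH-:6]C`, which bears N2, C6 and O9, and partner B is `[H][H]`, which bears Ha and Hb. In partner A the carbon C6 carries a formal negative charge and a methyl group, O9 next to it carries the formal positive charge, and N2 is drawn doubly bonded to O9 and carries one hydrogen. C6-Ha forms, N2-Hb forms, and Hb-Ha breaks. The reacting atoms C6, O9, N2, Hb and Ha close a ring of five atoms at the transition state, and what comes out is `CCON`.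

Now the reasoning from the drawing alone. The forecaster judged the charged three-atom unit to be a species of very high energy. It reasoned that the methyl group on the carbanion carbon would push that energy up further, which is probably mistaken, since that carbon is a carbanion only formally and a methyl group there should stabilise the dipole. The product was thought to be an ordinary closed-shell molecule with two new strong bonds, and the forecaster concluded that the step should release a great amount of energy. From that driving force the forecaster inferred that the transition state should come early. It expected the dihydrogen bond to be stretched only slightly there, and it expected both new bonds to be still long. The forecaster thought the barrier should be low for a splitting of dihydrogen. It argued that some cost would remain for stretching the hydrogen molecule and for bending the other partner. The carbanion carbon was expected, probably wrongly, to be the better giver of electrons, a role that in such a dipole usually falls to the nitrogen end, and the forecaster guessed that the carbon's new bond to hydrogen would be somewhat closer to its final length than the bond at nitrogen.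

We turn to the optimised saddle point and start with geometry. The bond at carbon comes out as C6-Ha at 1.84 Å at the transition state, against C6-Ha at 1.11 Å at the product end of the path. On that distance, the blind forecast of 1.55 Å for C6-Ha at the transition state is 0.29 Å shorter than the calculated value. At the nitrogen end the structure has N2-Hb at 1.60 Å, and the path finishes with N2-Hb at 1.02 Å at the product end of the path. The blind forecast of 1.45 Å for N2-Hb at the transition state is 0.15 Å shorter than the calculated value and counts as a hit. The guess that the bond at carbon would be the closer to its final length does not hold: the bond at nitrogen is closer. Between the two hydrogens we find Hb-Ha at 0.89 Å, where the path started with Hb-Ha at 0.77 Å at the reactant end of the path.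

How far has the bonding come along at this point? A word on terms before we answer: by bond order is meant the Wiberg bond order in the IAO basis, by charge the IAO charge, at B3LYP-D3(BJ)/def2-SVP. For the carbon end, C6-Ha stands at 26% of its change in bond order at the transition state. For the nitrogen end, N2-Hb stands at 32% of its change in bond order, and for the hydrogen molecule, Hb-Ha stands at 33% of its change in bond order. Across the set, on average the three forming and breaking bonds stand at 30% of their change in bond order. The computed measure of how evenly the bonds change is a synchronicity of 0.92 at the transition state. As for where the saddle point lies on the path, the blind forecast that the transition state would be early holds: the saddle point is early.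

What remains is the height of the climb, and here we need a convention: what follows is electronic energy at ωB97M-V/def2-TZVP on geometries from B3LYP-D3(BJ)/def2-SVP in the gas phase wherever nothing else is named, with each barrier counted from the separated molecules. We can take the climb apart on the level of the geometry, where the 13.7 kcal/mol of electronic energy to distort partner A, the 5.4 kcal/mol of electronic energy to distort partner B and the electronic interaction energy of -12.2 kcal/mol between them add up to the barrier of 6.9 kcal/mol in electronic energy above the separated molecules at B3LYP-D3(BJ)/def2-SVP in the gas phase. Between the two costs of distortion, the electronic distortion energy of partner B at B3LYP-D3(BJ)/def2-SVP in the gas phase, 5.4 kcal/mol, is smaller than that of partner A, 13.7 kcal/mol. With the energy refined on the same geometry, the calculation arrives at a barrier in electronic energy above the separated molecules at ωB97M-V/def2-TZVP//B3LYP-D3(BJ)/def2-SVP in the gas phase that comes to 9.3 kcal/mol. Against this number, the blind forecast of 12.0 kcal/mol for the barrier in electronic energy above the separated molecules at ωB97M-V/def2-TZVP//B3LYP-D3(BJ)/def2-SVP in the gas phase lies 2.7 kcal/mol over the calculated value.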